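`F[C:8]([CH:4]=[C:9]=[O:10])=[O:5].[CH:1]#[CH:6]>>F[c:8]1[cH:4][c:9](=[O:10])[cH:6][cH:1][o:5]1`

`CC(=O)OC[C:8](=[O:5])[CH:4]=[C:9]=[O:10].[CH:1]#[CH:6]>>CC(=O)OC[c:8]1[o:5][cH:1][cH:6][c:9](=[O:10])[cH:4]1`

Taken from left to right as drawn, each of the two reactions is a [4+2] cycloaddition of an alpha-oxoketene with an alkyne to a 4H-pyran-4-one.

One change between the two structures: the group on C8, which is fluorine in the fluoro member and an acetoxymethyl group in the acetoxymethyl member. On the left of each reaction stand two molecules. One is the alpha-oxoketene, where C8 is a carbonyl carbon with its double bond to O5, C8 is joined to C4, and C4 is double-bonded to C9, the ketene carbon that carries O10. The other is the alkyne, with C1 triple-bonded to C6. On the right stands one molecule, a six-membered ring with one ring oxygen and a ketone group.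

For both members, O5-C1 forms and C9-C6 forms, and these two new bonds close the ring. What goes are multiple bonds: C1-C6 drops to a double bond, O5-C8 drops to a single bond, and C4-C9 drops to a single bond. C8-C4 rises to a double bond.

The changed group sits on C8 on each side, so it stands on an atom whose bonds change. Fluorine is bonded to C8 directly. In the acetoxymethyl group a methylene carbon is bonded to C8, and the ester part lies further off, on that methylene carbon.

The level B3LYP-D3(BJ)/def2-SVP and the gas phase are common to the four reaction energies; which member has the lower, that is the more negative, reaction energy is said only for differences above 1.0 kcal/mol; the four numbers rest on the structures optimised at B3LYP-D3(BJ)/def2-SVP, on which the harmonic frequencies are computed at the same level; right-hand side less left-hand side, taken between the separate, relaxed molecules of the two sides: that is either member's reaction energy; the zero-point-corrected energy of a molecule is its electronic energy together with what its harmonic vibrations hold at absolute zero.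

Taken in electronic energy, the reaction energy is -50.1 kcal/mol in the fluoro member's case and -61.4 kcal/mol in the acetoxymethyl member's; the two differ by 11.3 kcal/mol, with the acetoxymethyl member the lower.

For the reaction energy in the zero-point-corrected energy the calculation returns -44.1 kcal/mol for the fluoro member and -55.1 kcal/mol for the acetoxymethyl member, so that the acetoxymethyl member lies 11.0 kcal/mol lower.

On paper, the acetoxymethyl member's reaction forwards and the fluoro member's backwards add up to an exchange, whose energy is the acetoxymethyl member's reaction energy less the fluoro member's.

On going from electronic energy to the zero-point-corrected energy the reaction energy of the fluoro member shifts by +6.0 kcal/mol, the one of the acetoxymethyl member by +6.3 kcal/mol; the difference between the two changes by 0.3 kcal/mol, from -11.3 kcal/mol to -11.0 kcal/mol.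

From 231 reactions of this class 335 pairs were formed and counted: the median sizes are 5.6 kcal/mol for the shift of a reaction energy and 0.1 kcal/mol for the change of a difference; in eight pairs out of ten the change stays at 0.3 kcal/mol or less; for the 218 pairs that can be ranked in electronic energy, the ranking in the zero-point-corrected energy is the same in 215, reversed in none and too close to call in 3; this pair is one of the pairs counted for the class.

On a further pair from this class, no correction is applied: the difference in electronic energy is taken over in the zero-point-corrected energy, and eight times out of ten that misses by 0.3 kcal/mol or less; in 215 of the 218 ranked pairs the lower member stays the same; single reaction energies are shifted at least twice as much, 5.6 kcal/mol against 0.1 kcal/mol in the median; the counts compare one setting with the other and give no verdict on the harmonic treatment.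

Carried over unchanged, this pair's difference would be off by 0.3 kcal/mol, within the 0.3 kcal/mol allowed; and the acetoxymethyl member keeps the lower reaction energy from electronic energy to the zero-point-corrected energy.

How often such an estimate holds was counted on some computed cases of the class; for further cases it may hold less often.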